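The forecaster thought of a shuttle on seeing these structures: `COC(=O)C[N@@H+:3](Cc1cn(Cc2ccc(Cl)cc2)c2ccccc12)[C@:6](Oc1ccccc1)(OC(C)(C)C)[O-:4].[O:5]=[c:7]1cccc[nH:11]1>>c1ccc2c(c1)c(C[N:3]([C@:6](Oc1ccccc1)(OC(C)(C)C)[OH:4])CC(=O)OC)cn2Cc1ccc(Cl)cc1.c1ccc[n:11][c:7]1[OH:5]`. In kind, the step is a proton relay through 2-pyridone that turns a zwitterionic tetrahedral adduct into the neutral form. I read the drawing before anything else. The substrate carries a plus charge on N3 and a minus charge on O4. C6 bears O4, a phenoxy group, a tert-butoxy group and N3. N3 bears H3, a methylene arm with the ester group, and a second methylene arm. The pyridone carries H11 on N11 and has O5 on C7. O4-H11 forms and N11-H11 breaks. H3-O5 forms and N3-H3 breaks. That makes two bonds formed and two broken, and each of the four involves a hydrogen. In the products neither molecule carries a charge.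

Now the forecaster's reasoning. The forecaster reasoned that charges this close would be poorly stabilised in the gas phase. It reasoned that removing them should release much energy. The forecaster judged that this should hold even after paying for what it mistook for the less favoured tautomer, the hydroxypyridine, which in the gas phase is slightly more stable than the pyridone. It reasoned that the alkoxide would be strongly basic. It reasoned that the ester group should make N3 more acidic. The forecaster expected both transfers to run downhill. It pictured one concerted event with H11 moving first, since the alkoxide would give the strongest driving force. The forecaster expected a pyridonate-like oxygen at O5 that would pull H3 away from N3. At the highest point it expected H11 largely on O4 and H3 only beginning to move. It expected N3-H3 moderately stretched beyond a normal ammonium bond and H3-O5 fairly long. The forecaster argued that zero-point loss in the stretching modes should lower the effective barrier.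

I leave the forecast here and turn to the calculation. Both energies and geometries were produced by a neural network potential, OrbMol v2. Gas-phase free energy (low modes treated after Grimme, at 298 K and 1 atm) is meant, counted from the starting minimum; at the reactant end the molecules form a single complex. The height comes now. I commit to it: this step has a barrier that comes to 3.1 kcal/mol. The blind guess of 3.0 kcal/mol for the barrier lies 0.1 kcal/mol under the calculated value. Next comes a reaction energy that comes to -1.0 kcal/mol between the path's two minima, where the products lie together as one complex. At this level, and between these minima, the step releases less energy than the forecaster expected. The start is one located arrangement of the partners, in one conformer, which need not be the lowest.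

I turn to the geometry, one proton at a time. H11 sits on N11 in the reactant and on O4 in the product. The reactant has N11-H11 at 1.04 Å at the start of the path. The product has O4-H11 of length 1.00 Å at the product end of the path. The saddle point has N11-H11 at 1.36 Å in the transition structure and O4-H11 measuring 1.15 Å in the transition structure. I need a scale for how far the bonds have changed. GFN2-xTB yielded the bond orders, of Wiberg's kind. At the transition state I read an N11-H11 bond order of 0.35 in the transition structure and an O4-H11 bond order of 0.51. Two carbon-oxygen bonds are in play as well. The saddle point gives a C6-O4 bond order of 1.12 and an O5-C7 bond order of 1.36.

H3 sits on N3 in the reactant and on O5 in the product. I take the bond orders now: the saddle point gives an N3-H3 bond order of 0.65 at the saddle point and an H3-O5 bond order of 0.24. Then the length of the bond to N3. The reactant has N3-H3 of length 1.05 Å at the path's reactant end. The saddle point has N3-H3 measuring 1.13 Å at the transition state. The guess of 1.18 Å for N3-H3 is 0.05 Å longer than the calculated value. That leaves H3-O5. The product has an H3-O5 length of 1.00 Å at the product end. Here the saddle point has an H3-O5 separation of 1.42 Å in the transition state. The guess of 1.35 Å for H3-O5 is 0.07 Å shorter than the calculated value. The potential imitates ωB97M-V with def2-TZVPD. The energy of the saddle point was lowered by three tenths of a kcal/mol, to match DFT on steps of this kind.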